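`CC(C)/[CH:3]=[S+:4]/[O-:5].FC(F)(F)[CH:8]=[CH2:9]`

The question: how high is the barrier of the step drawn below, in each kind of energy and from each starting point? The isopropyl group sits on C3, the carbon end of the sulfine, and C3 is joined to S4, which carries O5. S4 bears a formal plus charge and O5 a formal minus charge. On the alkene, the trifluoromethyl group sits on C8, next to the methylene end C9. The step as drawn is `CC(C)/[CH:3]=[S+:4]/[O-:5].FC(F)(F)[CH:8]=[CH2:9]>>CC(C)[C@H:3]1[S:4][O:5][CH2:9][C@H:8]1C(F)(F)F`. C3-C8 forms and O5-C9 forms in the same step, while C3-S4 drops to a single bond and C8-C9 drops to a single bond. The drawn product holds a five-membered ring of C3, S4, O5, C9 and C8. As drawn, from left to right, this step is a 1,3-dipolar cycloaddition of a sulfine (a thiocarbonyl oxide) to an alkene.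

The forecaster reasoned that C3 was the electron-rich end of the dipole, which is probably mistaken, as in a sulfine that end is normally the oxygen. It thought that the trifluoromethyl group drained electron density from C8 and C9. Such a polarized encounter should ease the barrier. The isopropyl group on C3 should push back somewhat and add a cost. For the reaction energy, the forecaster reasoned that two strong sigma bonds replaced two pi bonds. It thought the carbon-sulfur pi bond of the sulfine was weak and easily given up. It expected the product's sulfur-oxygen single bond to be weak and to take back part of that gain. A clearly downhill step should still result.

Now the height of the saddle point: what follows is electronic energy at ωB97M-V/def2-TZVP on geometries from B3LYP-D3(BJ)/def2-SVP in the gas phase wherever nothing else is named, with each barrier counted from the separated molecules. The calculation places it at a barrier of 19.0 kcal/mol in electronic energy above the separated molecules at ωB97M-V/def2-TZVP//B3LYP-D3(BJ)/def2-SVP in the gas phase. The blind forecast of 19.0 kcal/mol for the barrier in electronic energy above the separated molecules at ωB97M-V/def2-TZVP//B3LYP-D3(BJ)/def2-SVP in the gas phase is exactly the calculated value and counts as a hit.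

Zero-point energy is the vibrational energy that a molecule keeps even in its lowest state. Including it yields a barrier of 20.6 kcal/mol in electronic energy with zero-point energy above the separated molecules at ωB97M-V/def2-TZVP//B3LYP-D3(BJ)/def2-SVP in the gas phase. The next kind of energy shows a barrier of 19.8 kcal/mol in enthalpy above the separated molecules at ωB97M-V/def2-TZVP//B3LYP-D3(BJ)/def2-SVP in the gas phase. Thermal and entropy terms then bring a barrier of 34.4 kcal/mol in free energy (harmonic, 1 atm) above the separated molecules at ωB97M-V/def2-TZVP//B3LYP-D3(BJ)/def2-SVP in the gas phase. Treating the low modes differently brings a barrier of 34.8 kcal/mol in free energy (low modes after Grimme, 1 atm) above the separated molecules at ωB97M-V/def2-TZVP//B3LYP-D3(BJ)/def2-SVP in the gas phase. The standard state comes next, with a barrier of 32.5 kcal/mol in free energy (harmonic, 1 M) above the separated molecules at ωB97M-V/def2-TZVP//B3LYP-D3(BJ)/def2-SVP in the gas phase. The low-mode treatment in that state has a barrier of 32.9 kcal/mol in free energy (low modes after Grimme, 1 M) above the separated molecules at ωB97M-V/def2-TZVP//B3LYP-D3(BJ)/def2-SVP in the gas phase.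

A second count puts the saddle point at a barrier of 23.6 kcal/mol in electronic energy above the complex of the two partners at ωB97M-V/def2-TZVP//B3LYP-D3(BJ)/def2-SVP in the gas phase. The same zero in free energy has a barrier of 26.2 kcal/mol in free energy (low modes after Grimme, 1 atm) above the complex of the two partners at ωB97M-V/def2-TZVP//B3LYP-D3(BJ)/def2-SVP in the gas phase. Counted from the complex of the two partners the barrier in electronic energy at B3LYP-D3(BJ)/def2-SVP in the gas phase is 8.6 kcal/mol higher than counted from the separated molecules. Keep basis-set superposition in mind: with a double-zeta basis, partners that sit close use each other's basis functions, so the complex and the saddle point both come out a few kcal/mol too low relative to the separated molecules.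

Where does the step lead? As for the energy of the whole step, the blind forecast of -31.0 kcal/mol for the reaction energy in electronic energy between the separate, relaxed molecules of the two sides at ωB97M-V/def2-TZVP//B3LYP-D3(BJ)/def2-SVP in the gas phase lies 2.1 kcal/mol over the calculated value. The separated molecules have a -33.1 kcal/mol reaction energy in electronic energy between the separate, relaxed molecules of the two sides at ωB97M-V/def2-TZVP//B3LYP-D3(BJ)/def2-SVP in the gas phase. The path has a -26.7 kcal/mol reaction energy in electronic energy between the minima at the two ends of the path at ωB97M-V/def2-TZVP//B3LYP-D3(BJ)/def2-SVP in the gas phase. The geometry level has a -32.8 kcal/mol reaction energy in electronic energy between the minima at the two ends of the path at B3LYP-D3(BJ)/def2-SVP in the gas phase.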